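Across `C[C:1](=[CH2:6])[CH-:8][N+:4]#[C:9]c1ccc(F)cc1>>C[C:1]1=[CH:8][N:4]=[C:9](c2ccc(F)cc2)[CH2:6]1`, the bond to be made is C9-C6, and no pair of atoms loses its bond outright. The step drawn here, read from left to right, is a 1,5-electrocyclisation of a C-vinyl nitrile ylide. The reactant `[CH2:6]=[C:1](C)[CH-:8][N+:4]#[C:9]c1ccc(F)cc1` carries a formal positive charge on N4 and a formal negative charge on C8, a carbon bearing one hydrogen. N4 is joined to C8 by a single bond and to C9 by a triple bond, and C9 bears a para-fluorophenyl group. C8 is also bonded to C1, which bears a methyl group and is joined by a double bond to C6, a methylene end. C1-C6 drops to a single bond, C8-C1 rises to a double bond, and the triple bond C9-N4 becomes a double bond. The product `C[C:1]1=[CH:8][N:4]=[C:9](c2ccc(F)cc2)[CH2:6]1` has a new five-membered ring and no formal charges: C6 is now a ring methylene carbon, and C9 is an imine carbon that bears the aryl group. Both barriers are electronic energies in the gas phase, counted from the reactant at its lowest located minimum, on geometries from B3LYP-D3(BJ)/def2-SVP. The barrier of this step: 14.1 kcal/mol at B3LYP/def2-SVP; 12.8 kcal/mol at B3LYP-D3(BJ)/def2-SVP; the move, -1.3 kcal/mol. Among the 73 steps of its class computed alike the median move is -0.8 kcal/mol; between -1.5 kcal/mol and -0.2 kcal/mol lie eight of ten: this step lies inside that span. An estimate for a next step of the class computed alike: its barrier at B3LYP/def2-SVP and the class's median on top, 0.7 kcal/mol either way, for the barrier at B3LYP-D3(BJ)/def2-SVP; eight of ten or more of the counted steps bear that out. This step's own barriers, 14.1 kcal/mol at B3LYP/def2-SVP and 12.8 kcal/mol at B3LYP-D3(BJ)/def2-SVP, differ by 1.3 kcal/mol; with the median added the sum reads 13.3 kcal/mol and misses by 0.5 kcal/mol: within the allowance. The 73 steps counted do not include this step.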